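`[BH3-:3][NH3+:4].CC/[CH:6]=[N:1]/C`

An ethyl group stands on C6 and a methyl group on N1 of the imine in `[BH3-:3][NH3+:4].CC/[CH:6]=[N:1]/C>>[BH2:3][NH2:4].CC[CH2:6][NH:1]C`.

The step drawn here, read from left to right, is a transfer of two hydrogens from an amine borane to an imine.

Where do the two hydrogens start? H3 is one of the three hydrogens on B3, and H4 is one of the three on N4. B3 bears a formal negative charge and N4 a formal positive charge.

Where does each hydrogen end? H3 passes to C6: B3-H3 breaks and H3-C6 forms. H4 passes to N1: H4-N4 breaks and H4-N1 forms.

What do the four heavy atoms carry on the right of the drawing? C6-N1 drops to a single bond, with two hydrogens on C6 and one on N1. B3 and N4 each carry two hydrogens, and neither bears a formal charge.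

Every structure stays as optimised in the gas phase; a solvent model changes the energy alone; a barrier is counted from the separated molecules; all barriers rest on electronic energies from B3LYP-D3(BJ)/def2-SVP.

For this step the calculation gives a barrier of 5.6 kcal/mol in the gas phase and of 10.9 kcal/mol in a conductor-like polarizable continuum model of toluene; that makes a shift of +5.3 kcal/mol.

Among the steps counted for the class, 122 in all, the barrier shifts by a median of +5.2 kcal/mol, in eight of ten steps by +3.7 kcal/mol to +6.1 kcal/mol; this step, itself counted, lies within that span.

Where a further step of this class comes in, the barrier in the gas phase plus 5.2 kcal/mol serves as the estimate of the one in the conductor-like model of toluene; the margin that goes with the estimate is 1.5 kcal/mol (so far does the span reach from its median); what the margin covers is the shift's spread among the counted steps, not a model's error.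

Carried out on this step, the rule gives 5.6 kcal/mol plus 5.2 kcal/mol, that is 10.8 kcal/mol; the barrier computed in the conductor-like model of toluene is 10.9 kcal/mol, so that 0.1 kcal/mol lies between the two, inside the margin; had nothing been added, 5.3 kcal/mol would lie between the two. With the geometries unchanged, a better level, ωB97M-V/def2-TZVP, gives this step a gas-phase barrier of 12.7 kcal/mol.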